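The chain of three nitrogens in `C/[N:8]=[N+:2](\C)[N-:3]C(=O)C(F)(F)F` has a different group on each reacting end. N8, the end drawn with a double bond to N2, carries a methyl group. N3, the end with the formal negative charge, carries a trifluoroacetyl group. The central N2 has the formal positive charge and a methyl group of its own. In `FC(F)[C:6]#[CH:9]` the triple bond joins C6, which carries the difluoromethyl group, to C9, which carries a hydrogen atom.

Which bonds can form? Each nitrogen end must find one alkyne carbon, and there are two ways of doing that. Path 1 joins N8 to C9 and N3 to C6: `C/[N:8]=[N+:2](\C)[N-:3]C(=O)C(F)(F)F.FC(F)[C:6]#[CH:9]>>C[N:8]1[N:2](C)[N:3](C(=O)C(F)(F)F)[C:6](C(F)F)=[CH:9]1`. Path 2 joins N8 to C6 and N3 to C9: `C/[N:8]=[N+:2](\C)[N-:3]C(=O)C(F)(F)F.FC(F)[C:6]#[CH:9]>>C[N:8]1[N:2](C)[N:3](C(=O)C(F)(F)F)[CH:9]=[C:6]1C(F)F`. Two bonds form on either path, and each product has a ring of five atoms: three nitrogens and two carbons. In the product of path 1 the trifluoroacetyl group and the difluoromethyl group stand on neighbouring ring atoms, N3 and C6. In the product of path 2, C6 and its difluoromethyl group stand next to N8 and its methyl group.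

What should these groups do to the choice? The forecaster reasoned that the trifluoroacetyl group would draw on the lone pair of N3 and leave N8 the readier donor. It expected that the difluoromethyl group would leave C9 the readier acceptor. Pairing N8 with C9 on path 1 should then help the forming bond. The forecaster argued that path 1 would put the two large groups on neighbouring ring atoms and that they would repel each other. Path 2 should spread them around the forming ring. The forecaster judged that the electronic bias would be small and that this repulsion would decide. The forecaster expected that path 2 would have the lower barrier.

Now the barriers. Energies are given in electronic energy at ωB97M-V/def2-TZVP//B3LYP-D3(BJ)/def2-SVP in the gas phase, unless something else is named, and a barrier is counted from the separated molecules. The blind forecast that path 2 would have the lower barrier does not hold: the barrier in electronic energy above the separated molecules at ωB97M-V/def2-TZVP//B3LYP-D3(BJ)/def2-SVP in the gas phase on path 1, 8.6 kcal/mol, and that on path 2, 9.2 kcal/mol, are about the same.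

What do the two saddle points look like? Bond orders are Wiberg bond orders in the IAO basis and charges are IAO charges, at B3LYP-D3(BJ)/def2-SVP. In each, the reacting atoms form a ring of five atoms. Take path 1, where N8 meets C9 and N3 meets C6. N3-C6 at the transition state of path 1, 2.22 Å, is longer than N8-C9, 2.08 Å. On path 2 the nitrogen ends have swapped partners, with N8 at C6 and N3 at C9. N8-C6 at the transition state of path 2, 2.19 Å, is longer than N3-C9, 2.09 Å. As for the position of the saddle points along their paths, the transition state is early in both paths.

Does either barrier stand apart from the other? The barrier in electronic energy above the separated molecules at ωB97M-V/def2-TZVP//B3LYP-D3(BJ)/def2-SVP in the gas phase of path 2 and that of path 1 lie 0.6 kcal/mol apart, which counts as about the same. Path 1 and path 2 lie too close to name a winner.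

Where do the two saddle points differ? The alkyne carbons are the place to look. On path 1 the calculation places -0.17 e on C9 at the transition state of path 1 and -0.05 e on C6. Path 2 has -0.09 e on C6 at the transition state of path 2 and -0.13 e on C9. At the nitrogen ends, the two paths are about the same in the charge on N8 and the charge on N3, all at the transition state.

How do the two products compare? The reaction energy in electronic energy between the separate, relaxed molecules of the two sides at ωB97M-V/def2-TZVP//B3LYP-D3(BJ)/def2-SVP in the gas phase on path 1, -65.8 kcal/mol, is lower than that on path 2, -64.2 kcal/mol.

One question remains: how do the barriers read in the energies of the geometry step? The barrier in electronic energy above the separated molecules at B3LYP-D3(BJ)/def2-SVP in the gas phase on path 1, 2.2 kcal/mol, and that on path 2, 2.7 kcal/mol, are about the same.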